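Bonds to break in `CC[n:8]1[n:3][c:7](C(F)F)[o:2][c:5]1=O>>CC[N-:8][N+:3]#[C:7]C(F)F.O=[C:5]=[O:2]`: C7-O2 and N8-C5, and none is drawn forming. The step drawn here, read from left to right, is a loss of carbon dioxide from a 1,3,4-oxadiazol-2(3H)-one to a nitrile imine. The reactant is a five-membered ring, read round as N8, N3, C7, O2, C5. N8 carries an ethyl group and C7 a difluoromethyl group. C5 is the carbonyl carbon, with its oxygen outside the ring, and O2 is the ring oxygen between C7 and C5. With both bonds gone the ring opens into two molecules. C5 leaves with O2 and the carbonyl oxygen as carbon dioxide, two double bonds at C5, and C5-O2 rises to a double bond. The other product is an open chain, N8 to N3 to C7, with a formal negative charge on N8 and a formal positive charge on N3. C7-N3, drawn as a double bond in the ring, is a triple bond in that chain. Every barrier here is an electronic energy at B3LYP-D3(BJ)/def2-SVP; the geometries are those optimised in the gas phase, and a solvent model enters by single-point energies on them; a barrier is counted from the reactant at its lowest located minimum. For this step the calculation gives a barrier of 59.0 kcal/mol in the gas phase and of 57.9 kcal/mol in a conductor-like polarizable continuum model of acetonitrile: a change of -1.1 kcal/mol. Among the steps counted for the class, 111 in all, the shifts centre on a median of -4.0 kcal/mol, with eight of ten inside -5.4 kcal/mol to -2.7 kcal/mol; this step, itself counted, lies above that span. As for a further step of this class, take 4.0 kcal/mol off its barrier in the gas phase to estimate the one in the conductor-like model of acetonitrile, plus or minus 1.4 kcal/mol (so far does the span reach from its median); such a margin leaves the continuum model's own error aside. This step's barrier by the rule is 59.0 kcal/mol less 4.0 kcal/mol, which is 55.0 kcal/mol; the barrier computed in the conductor-like model of acetonitrile is 57.9 kcal/mol, a distance of 2.9 kcal/mol, outside the margin; with nothing taken off the gap would be 1.1 kcal/mol: on this step the rule does worse than leaving the barrier as it is. This step's gas-phase barrier is better taken from ωB97M-V/def2-TZVP, which on the same geometries gives 66.0 kcal/mol.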